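`[Pd+:5]<-1<-2(<-[CH2:1]=[CH2:6]2)(<-[P:2](C)(C)CCC[P:3]1(C)C)[c:4]1cc(cc(-c2ccc(o2)-c2oc(/C(N)=N/[H])cc2)c1)Cl`

Next to Pd5 sit the aryl carbon C4, the alkene carbons C1 and C6, and the phosphorus atoms P2 and P3, which share one chelate ring with the metal: `[Pd+:5]<-1<-2(<-[CH2:1]=[CH2:6]2)(<-[P:2](C)(C)CCC[P:3]1(C)C)[c:4]1cc(cc(-c2ccc(o2)-c2oc(/C(N)=N/[H])cc2)c1)Cl>>[Pd+:5]<-1<-2<-3([CH2:1][CH2:6][c:4]24[cH]3c(Cl)cc(c4)-c2ccc(-c3oc(cc3)/C(N)=N/[H])o2)<-[P:3](CCC[P:2]1(C)C)(C)C`. The aryl ring also bears a chlorine and, at another ring carbon, a furan joined to a further furan, whose far end carries an amidine group. Each phosphorus atom carries methyl groups. An arrow in the drawing shows a ligand atom that lends electrons to the metal, and arrows from neighbouring carbons stand for one side-on hold. In the starting complex Pd5 holds bis(dimethylphosphino)propane. The energies and structures were computed with OrbMol v2, a neural network potential. The whole holds a single positive charge in all, and the counterion was left out. The step is the shift of an aryl carbon from cationic palladium to a bound alkene. In the drawing C4-C6 forms while Pd5-C6 breaks and Pd5-C4 loosens. After the step C1 is the carbon bonded to Pd5, and C6 links it to C4. At the end the ring that moved is held side-on by Pd5, through C4 and a neighbouring carbon, drawn as two arrows. On Pd5, C4 lies opposite P2 at the start and C1 opposite P3 at the end; forms with the ligands rearranged were not computed. This is one step of the cycle, from a complex treated as formed. At the start the alkene already lies in the plane of the other ligands, and the cost of turning it from an upright form is not counted.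

The forecaster had the drawing, the kind of step, the method and a note on the starting form, and no number. The forecaster read the metal as a square-planar cation gripped by a chelate of small, electron-rich phosphorus donors, whose modest bite and little bulk neither pushed the migration strongly nor hindered it. It reasoned that the positive charge made the alkene a good electrophile, and that an aryl group migrated readily, its π system leaning toward C6 during the shift. P2, opposite C4, was taken to weaken the metal-aryl bond, and with the alkene already in the coordination plane no costly rotation seemed needed for a compact motion. The meta chlorine and the remote furan chain were judged to make the aryl a marginally poorer migrating group, but from a distance, and the barrier was placed near the middle of the usual range for cationic palladium aryls. The forecaster then weighed the alkene π bond and the metal-alkene π bond against a new carbon-carbon σ bond and a metal-alkyl bond, with side-on contact from the ring refilling the vacant site and recovering some energy, and it called the step clearly exothermic. At the saddle point it pictured C4-C6 well short of bonded contact yet clearly formed in part, and Pd5-C4 stretched only modestly, the ring remaining attached to the metal.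

OrbMol v2 approximates ωB97M-V/def2-TZVPD; a small network trained at that level on like steps corrected the electronic energies. What does the step cost? Gas-phase electronic energy is meant, measured from the starting minimum. It needs a climb of 8.1 kcal/mol to the saddle point. The barrier is that of one starting conformer. The guess for the barrier, 15.0 kcal/mol, was 6.9 kcal/mol too high. How far downhill does the step run? The step ends 20.6 kcal/mol below its start. The saddle point stands at 28.7 kcal/mol for the reverse step. The forecast of -17.0 kcal/mol for end minus start ended up 3.6 kcal/mol too high.

Where along the new bond does the saddle point sit? C4-C6 is 2.65 Å before the step, 2.04 Å at the transition state and 1.52 Å after the step. On C4-C6 at the saddle point the forecaster gave 2.00 Å, which is 0.04 Å too short. How firmly does the metal keep the ring? Pd5-C4 runs from 2.06 Å before the step to 2.15 Å at the saddle. The guess for Pd5-C4 in the transition structure, 2.11 Å, came out 0.04 Å too short. What becomes of the alkene? C1-C6 moves from 1.35 Å before the step to 1.42 Å at the saddle and to 1.53 Å after the step. Pd5-C6 is 2.36 Å before the step, 2.32 Å in the transition state and 2.74 Å after the step. At the transition state Pd5-C1 is 2.12 Å, after the step 2.07 Å. And the phosphorus atoms? Pd5-P2 runs from 2.37 Å before the step to 2.29 Å in the transition structure and to 2.23 Å after the step, and Pd5-P3 goes from 2.28 Å before the step to 2.32 Å in the transition state and to 2.38 Å after the step.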